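`F/[CH:9]=[CH:5]/[CH:7]=[CH2:3].N#C[C:4]#[C:8]C#N>>N#C[C:4]1=[C:8](C#N)[C@@H:9](F)[CH:5]=[CH:7][CH2:3]1`

`C/[CH:9]=[CH:5]/[CH:7]=[CH2:3].N#C[C:4]#[C:8]C#N>>C[C@H:9]1[CH:5]=[CH:7][CH2:3][C:4](C#N)=[C:8]1C#N`

The two reactions drawn here belong to one class: read from left to right, each is a Diels-Alder reaction with an alkyne as the dienophile.

The single change between the two structures is the group on C9: the fluoro member bears a fluorine atom there, and the methyl member bears a methyl group. Each diene is an open chain of four carbon atoms running C3, C7, C5, C9, with C3 as its unsubstituted methylene end. C3-C7 and C5-C9 are drawn as double bonds, joined by the single bond C7-C5. The partner is the same alkyne in both reactions: C4 and C8 are joined by a triple bond, and each of them carries one cyano group. In both members, two bonds form: C3-C4 and C9-C8. No bond breaks as drawn. C3-C7 drops to a single bond, C5-C9 drops to a single bond, C7-C5 rises to a double bond, and the triple bond C4-C8 becomes a double bond. The changed group sits directly on a reacting atom: C9 is one end of the new bond C9-C8. Each product is a six-membered carbon ring, a cyclohexadiene, running C3, C4, C8, C9, C5, C7. Its two cyano groups stand on neighbouring ring atoms, and C9 is a stereocentre bearing the changed group.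

All barriers here are electronic energies in the gas phase; each structure is the one optimised at B3LYP-D3(BJ)/def2-SVP, whatever the level of its energy; the zero of both barriers is the separated molecules; which barrier is the lower is said only for gaps over 1.0 kcal/mol. For the fluoro member the barrier at B3LYP/def2-SVP is 19.6 kcal/mol, for the methyl member it is 17.9 kcal/mol; the gap is 1.7 kcal/mol, and the lower barrier is the methyl member's. At B3LYP-D3(BJ)/def2-SVP one finds a barrier of 11.3 kcal/mol for the fluoro member and of 8.7 kcal/mol for the methyl member: the methyl member has the lower one, by 2.6 kcal/mol. The change from B3LYP/def2-SVP to B3LYP-D3(BJ)/def2-SVP moves the fluoro member's barrier by -8.3 kcal/mol and the methyl member's by -9.2 kcal/mol: the gap (the methyl member's barrier less the fluoro member's) goes from -1.7 kcal/mol to -2.6 kcal/mol and so moves by 0.9 kcal/mol. Taking the counted pairs of the class together, 67 pairs of 89 reactions, the sizes of the moves have these medians: 8.7 kcal/mol for a barrier, 0.3 kcal/mol for a gap; for eight of ten gaps the move is 0.9 kcal/mol or less; the order that is called at B3LYP/def2-SVP, in 44 pairs, stands at B3LYP-D3(BJ)/def2-SVP in 41, is turned round in none and is too close to call in 3; the count holds this pair too. If a further pair of this class is in question, the gap at B3LYP/def2-SVP carries over to B3LYP-D3(BJ)/def2-SVP as it is, within 0.9 kcal/mol in eight cases of ten; the barriers themselves move at least twice as far: 8.7 kcal/mol in the median against 0.3 kcal/mol; these numbers leave aside how near either level comes to the truth. With 0.9 kcal/mol, the move of this pair's gap lies within the 0.9 kcal/mol that eight of ten keep; the methyl member has the lower barrier at B3LYP/def2-SVP and at B3LYP-D3(BJ)/def2-SVP alike: the order holds.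

How often such an estimate holds was counted on some computed cases of the class; for further cases it may hold less often.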